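`C=C[C:3]#[N+:4][O-:8].CC[CH:9]=[S:2]`

C3 bears a vinyl group and is triple-bonded to N4, which carries a formal positive charge and is bonded to O8, which carries a formal negative charge. In the other partner, C9 bears an ethyl group and one hydrogen and is double-bonded to S2. The reaction as drawn is `C=C[C:3]#[N+:4][O-:8].CC[CH:9]=[S:2]>>C=C[C:3]1=[N:4][O:8][C@@H:9](CC)[S:2]1`. As drawn, from left to right, this step is a 1,3-dipolar cycloaddition of a nitrile oxide to a thiocarbonyl group. The two new bonds are C3-S2 and O8-C9, each joining an end of one partner to an end of the other. The product ring has five members: C3, N4, O8, C9 and S2. S2-C9 drops to a single bond, and C3-N4 is drawn as a double bond on the product side. How high is the saddle point between these two ends of the step? Does its height remain one number when the kind of energy changes, and what happens to it when the count starts from a different point?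

The level is ωB97M-V/def2-TZVP//B3LYP-D3(BJ)/def2-SVP in the gas phase and the energies are given in electronic energy, unless something else is named; a barrier is counted from the separated molecules. On this footing, the step has a barrier of 2.4 kcal/mol in electronic energy above the separated molecules at ωB97M-V/def2-TZVP//B3LYP-D3(BJ)/def2-SVP in the gas phase. The bare electronic energy is the start of a ladder of terms. Zero-point energy is the vibrational energy that a molecule retains even in its lowest quantum state. With this term included, the step has a barrier of 3.1 kcal/mol in electronic energy with zero-point energy above the separated molecules at ωB97M-V/def2-TZVP//B3LYP-D3(BJ)/def2-SVP in the gas phase. The next rung is enthalpy, which places the saddle point at a barrier of 2.6 kcal/mol in enthalpy above the separated molecules at ωB97M-V/def2-TZVP//B3LYP-D3(BJ)/def2-SVP in the gas phase. Free energy comes after it, and the calculation arrives at a barrier of 15.5 kcal/mol in free energy (harmonic, 1 atm) above the separated molecules at ωB97M-V/def2-TZVP//B3LYP-D3(BJ)/def2-SVP in the gas phase. Treating the low modes after Grimme gives a barrier of 15.9 kcal/mol in free energy (low modes after Grimme, 1 atm) above the separated molecules at ωB97M-V/def2-TZVP//B3LYP-D3(BJ)/def2-SVP in the gas phase. The standard state is the remaining choice. In the harmonic treatment, the step then has a barrier of 13.6 kcal/mol in free energy (harmonic, 1 M) above the separated molecules at ωB97M-V/def2-TZVP//B3LYP-D3(BJ)/def2-SVP in the gas phase. With the Grimme treatment of the low modes, it has a barrier of 14.0 kcal/mol in free energy (low modes after Grimme, 1 M) above the separated molecules at ωB97M-V/def2-TZVP//B3LYP-D3(BJ)/def2-SVP in the gas phase.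

All of these values start from the separated molecules. The two partners also form a complex at the reactant end of the path, and this minimum is a starting point of its own. Counted from there, the step has a barrier of 7.3 kcal/mol in electronic energy above the complex of the two partners at ωB97M-V/def2-TZVP//B3LYP-D3(BJ)/def2-SVP in the gas phase. Enthalpy from the same zero comes to a barrier of 6.4 kcal/mol in enthalpy above the complex of the two partners at ωB97M-V/def2-TZVP//B3LYP-D3(BJ)/def2-SVP in the gas phase. The free energy from this zero, with the Grimme low modes, gives a barrier of 9.0 kcal/mol in free energy (low modes after Grimme, 1 M) above the complex of the two partners at ωB97M-V/def2-TZVP//B3LYP-D3(BJ)/def2-SVP in the gas phase. How far apart do the two zeros lie? Counted from the complex of the two partners the barrier in electronic energy at B3LYP-D3(BJ)/def2-SVP in the gas phase is 7.7 kcal/mol higher than counted from the separated molecules. Keep basis-set superposition in mind: with a double-zeta basis, partners that sit close use each other's basis functions, so the complex and the saddle point both come out a few kcal/mol too low relative to the separated molecules.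

Where does the step lead? The path has a reaction energy of -45.6 kcal/mol in electronic energy between the minima at the two ends of the path at ωB97M-V/def2-TZVP//B3LYP-D3(BJ)/def2-SVP in the gas phase. It shows a reaction energy of -35.6 kcal/mol in electronic energy between the minima at the two ends of the path at B3LYP-D3(BJ)/def2-SVP in the gas phase.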